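`C/[C:9](N)=[CH:4]\[CH:8]=[CH:2]/N`

Four carbon atoms, C9, C4, C8 and C2, make up the ring in which every bond of this reaction changes. In the open-chain reactant `C/[C:9](N)=[CH:4]\[CH:8]=[CH:2]/N` they stand in a row as a conjugated diene. C9 is the end that carries a methyl group and an amino group. C2 is the other end, and it carries an amino group and a hydrogen. C4 and C8 are the two inner carbons, each with one hydrogen. The whole change is written as `C/[C:9](N)=[CH:4]\[CH:8]=[CH:2]/N>>C[C@:9]1(N)[C@@H:2](N)[CH:8]=[CH:4]1`. Between the two chain ends the bond C9-C2 forms, and with it a four-membered ring closes. The bond C9-C4 drops to a single bond, and the bond C2-C8 drops to a single bond. The inner bond C4-C8 rises to a double bond. The product is a cyclobutene whose two saturated ring carbons, C9 and C2, are neighbours, and both of them are stereocentres.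

Two paths were computed, but they are one and the same reaction. The list of changing bonds is identical for both paths, and in both the reacting atoms form a ring of four atoms at the transition state. The drawings differ only in the configuration written at the two new stereocentres, and the hand drawn is arbitrary. Path 1 ends in `C[C@@]1(N)C=C[C@@H]1N`, path 2 in `C[C@]1(N)C=C[C@H]1N`. Both descriptors are inverted from one drawing to the other, so the two products are mirror images as drawn. The reactant has no stereocentre at all, and the reaction gives both enantiomers in equal amounts. Any gap between the numbers of the two paths comes only from the shapes of the structures computed, not from the hand drawn.

Three questions are open. How do the two transition states compare in geometry and in charge? How high is each barrier from the common starting minimum? What gap, if any, lies between the two computed barriers?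

The geometry and the charges come first, and for the latter a convention is needed: bond orders are Wiberg bond orders in the IAO basis and charges are IAO charges, at B3LYP-D3(BJ)/def2-SVP. At the saddle points, the calculation finds that the two paths are about the same in the C9-C2 distance, the charge on C9 and the charge on C2, all at the transition state. As to the place of the saddle point along the way from diene to cyclobutene, the transition state is central in both paths.

The energies need a convention as well: barriers are counted from the minimum at the reactant end of the path; unless something else is named they are given in electronic energy, in the gas phase, at ωB97M-V/def2-TZVP//B3LYP-D3(BJ)/def2-SVP. For the climb from the open diene to the closing ring, the calculation gives that the barrier in electronic energy above the minimum at the reactant end of the path at ωB97M-V/def2-TZVP//B3LYP-D3(BJ)/def2-SVP in the gas phase on path 1, 49.3 kcal/mol, and that on path 2, 49.3 kcal/mol, are about the same. At the level of the geometries themselves, the calculation yields a barrier on path 1 of 48.2 kcal/mol in electronic energy above the minimum at the reactant end of the path at B3LYP-D3(BJ)/def2-SVP in the gas phase. The other ring closure has a barrier on path 2 of 48.2 kcal/mol in electronic energy above the minimum at the reactant end of the path at B3LYP-D3(BJ)/def2-SVP in the gas phase. What does the ring closure cost between its two end points? According to the calculation, the reaction energy in electronic energy between the minima at the two ends of the path at ωB97M-V/def2-TZVP//B3LYP-D3(BJ)/def2-SVP in the gas phase on path 1, 15.9 kcal/mol, and that on path 2, 15.9 kcal/mol, are about the same.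

What remains is the gap between the two barriers. The calculation finds that the barrier in electronic energy above the minimum at the reactant end of the path at ωB97M-V/def2-TZVP//B3LYP-D3(BJ)/def2-SVP in the gas phase of path 2 and that of path 1 lie 0.0 kcal/mol apart, which counts as about the same. Since path 1 and path 2 are the same reaction, there is no winner to name.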